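`[n:8]1c2c(cccc2)[n:9]([CH2:6]C=C)[c:3]1-[c:2]1[c:5](-c2ccc(Br)c[cH:7]2)nn([cH:4]1)-c1ccccc1`

A benzimidazole, in which a benzene ring is fused to a five-membered ring holding N8 and N9, is joined to a pyrazole, a second five-membered ring with two adjacent nitrogens, by the single bond C3-C2. An allyl group sits on N9, and H6 lies on its methylene carbon. The pyrazole nitrogen bonded to C4 carries a phenyl ring, and C5 carries a bromophenyl ring, with H7 on a ring carbon beside the point of attachment.

The molecule is `[n:8]1c2c(cccc2)[n:9]([CH2:6]C=C)[c:3]1-[c:2]1[c:5](-c2ccc(Br)c[cH:7]2)nn([cH:4]1)-c1ccccc1`. The moving part is the bond C3-C2. The step is a turn about the bond that joins two aromatic rings, by way of the flat form. Of the four atoms beside the axis, N9 bears a methylene carbon, N8 is bare, C5 bears an aryl ring and C4 bears a hydrogen. In the flat form N9 lines up with C4, and N8 with C5. The neural network potential OrbMol v2 produced the structures and energies.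

The forecaster began from the two five-membered rings, whose wide outer angles held the groups beside the bond further apart than in a biaryl of six-membered rings, and took the crowding to be modest. The main cost was placed where N9 faces C4: the allyl methylene pressed against H4, and although it could lean away, a real hydrogen-hydrogen contact remained in the flat form. On the other side, the forecaster reasoned, the lone pair of N8 met the strongly twisted bromophenyl ring, tolerating the contact and perhaps gaining a weak attraction to H7, while still suffering some repulsion from the ring's pi cloud. Both rings were judged electron-rich, and flattening was thought to recover enough pi overlap to offset part of the strain. The start was therefore pictured as a moderately twisted form, not a perpendicular one. With the bromophenyl ring and the allyl group free to relax during the passage, the barrier was judged low. The remote phenyl ring and the bromine were given no direct role.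

The calculation then took up the same motion. The potential approximates ωB97M-V in def2-TZVPD. The geometry comes first, read along the path. At the top of the barrier the twist about C3-C2 comes to 5°; it is about 60° in the starting form and about 75° in the final form. The forecast of 40° for the twist at the start was about 20° too narrow. The torsion angle N9-C3-C2-C5 measures 177° at the top of the barrier. Two contacts mark the passage, one on each side of the bond. Where N9 passes C4, the nearest approach is H6···H4 at 2.05 Å. Where N8 passes C5, the nearest approach is N8···H7 at 2.69 Å. The bond and an angle beside it complete the geometry. C3-C2 moves from 1.47 Å through 1.46 Å at the top of the barrier to 1.47 Å. The angle N8-C3-C2 goes from 126° in the starting form to 123° at the top of the barrier and to 125° in the final form. The energies follow. The zero is the starting minimum, in gas-phase electronic energy. The path passes through a saddle point 4.0 kcal/mol above the start. The path began from one initial conformer. For the barrier the guess came to 2.5 kcal/mol, 1.5 kcal/mol too low. The end minus the start comes to 0.7 kcal/mol, and the two count as level. Only this passage was computed, not the one that brings N9 past C5.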